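One group separates `CC[O:6][C:1]1(CCOC)[N:2]=[N:8]1` from `CC[O:6][C:1]1(CO[Si](C)(C)C)[N:2]=[N:8]1`, and a sceptic checks that before anything else. Each molecule is a three-membered ring of one carbon and two nitrogens. The ring carbon, C1, bears an ethoxy group through O6 and a methylene. On that methylene the methoxymethyl member carries a methoxymethyl group, and the trimethylsiloxy member carries a trimethylsiloxy group.

What happens to these rings? For the methoxymethyl member the step is drawn `CC[O:6][C@@:1]1(CCOC)[N:2]=[N:8]1>>CC[O:6][C:1]CCOC.[N:2]#[N:8]`. C1-N2 breaks, C1-N8 breaks, and molecular nitrogen departs; the trimethylsiloxy member does the same. C1 loses bonds, the methylene is its neighbour, and the varied group stands beyond that methylene. Does a change at that distance reach the barrier at all? And what becomes of the two carbon-nitrogen bonds at each transition state?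

Before any energy, its terms: here the level is ωB97M-V/def2-TZVP//B3LYP-D3(BJ)/def2-SVP in the gas phase, energies are told in electronic energy and a barrier is measured from the reactant at its lowest located minimum, save where something else is named. In the calculation, from the methoxymethyl member to the trimethylsiloxy member the barrier in electronic energy above the reactant at its lowest located minimum at ωB97M-V/def2-TZVP//B3LYP-D3(BJ)/def2-SVP in the gas phase goes down by 4.9 kcal/mol, from 31.8 kcal/mol to 26.9 kcal/mol. Does that gap depend on the method? For the method that produced the geometries, the barrier in electronic energy above the reactant at its lowest located minimum at B3LYP-D3(BJ)/def2-SVP in the gas phase for the methoxymethyl member, 28.7 kcal/mol, is higher than that for the trimethylsiloxy member, 24.7 kcal/mol.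

A barrier alone says nothing of the structure at the saddle point. As drawn, N2 and N8 both sit on C1, and the varied group stands the same number of bonds from each. So each bond has to be inspected separately, in both members.

How long is C1-N2 at the two saddle points? The optimised structures give the answer: C1-N2 at the transition state of the methoxymethyl member, 2.05 Å, is longer than that bond at the transition state of the trimethylsiloxy member, 1.73 Å. Then the same question for the other bond, C1-N8: C1-N8 at the transition state of the trimethylsiloxy member, 2.02 Å, is longer than that bond at the transition state of the methoxymethyl member, 1.74 Å.

How do the two bonds stand within each member? In the methoxymethyl member, C1-N8 at the transition state of the methoxymethyl member, 1.74 Å, is shorter than C1-N2, 2.05 Å. In the trimethylsiloxy member, C1-N2 at the transition state of the trimethylsiloxy member, 1.73 Å, is shorter than C1-N8, 2.02 Å.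

Lengths are one measure, and charges are another, provided they are defined: the bond orders are of Wiberg's kind, in the IAO basis and the charges are IAO charges, at B3LYP-D3(BJ)/def2-SVP. What sits on the ring carbon? The calculation has it that the charge on C1 at the transition state of the methoxymethyl member, 0.15 e, and that at the transition state of the trimethylsiloxy member, 0.15 e, are about the same. And on each nitrogen? For the atom at the end of C1-N2, the charge on N2 at the transition state of the methoxymethyl member, -0.15 e, is more negative than that at the transition state of the trimethylsiloxy member, -0.02 e. For the atom at the end of C1-N8, the charge on N8 at the transition state of the methoxymethyl member, -0.03 e, is more positive than that at the transition state of the trimethylsiloxy member, -0.13 e.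

Where on the path does each saddle point stand? The transition state is early in both members. Where does each step end? In the computed energies, the reaction energy in electronic energy between the separate, relaxed molecules of the two sides at ωB97M-V/def2-TZVP//B3LYP-D3(BJ)/def2-SVP in the gas phase for the methoxymethyl member, -0.5 kcal/mol, and that for the trimethylsiloxy member, -0.8 kcal/mol, are about the same.

Which bond length at the transition state goes along with the barrier in this pair?

In this pair the lower barrier in electronic energy above the reactant at its lowest located minimum at ωB97M-V/def2-TZVP//B3LYP-D3(BJ)/def2-SVP in the gas phase goes with the longer C1-N8 distance at the transition state.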